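`C[CH:9]1OC(=O)[C:2](N)=[CH:1][C:8]1=[O:3]`

At the saddle point the reacting atoms form a ring of four atoms: C9, C2, C1 and C8, with O3 attached to C8 from outside. Around this ring the whole step takes place.

What does the step do to the molecule? The reactant `C[CH:9]1OC(=O)[C:2](N)=[CH:1][C:8]1=[O:3]` is a six-membered lactone in which C9 carries a methyl group and is bonded to the ketone carbon C8. In the product `C[CH:9]1OC(=O)[C:2]1(N)[CH:1]=[C:8]=[O:3]` the bond C9-C8 breaks and the bond C9-C2 forms. C9 thus migrates from C8 to C2, the carbon that bears the amino group. The lactone ring of the product has four members, and C1, C8 and O3 hang from it as a ketene side chain. C2-C1 drops to a single bond, and C8-C1 rises to a double bond.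

Where do the geometries come from? The saddle point and the minima on both sides of it were optimised at B3LYP-D3(BJ)/def2-SVP in the gas phase; each further level is a single point on those structures. For everything below, energies are given in electronic energy at B3LYP-D3(BJ)/def2-SVP in the gas phase, unless something else is named, and a barrier is counted from the minimum at the reactant end of the path.

How does the barrier respond when the level is changed? The dispersion term comes up as the opening item: at B3LYP-D3(BJ)/def2-SVP, in electronic energy, the D3(BJ) dispersion term moves the barrier, counted from the minimum at the reactant end of the path, by 0.6 kcal/mol, which counts as about the same.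

What happens on going to the second functional with its own basis set? Here, set against B3LYP-D3(BJ)/def2-SVP, M06-2X/def2-TZVP//B3LYP-D3(BJ)/def2-SVP raises the barrier, counted from the minimum at the reactant end of the path, by 2.7 kcal/mol, both in electronic energy in the gas phase.

And the remaining level? In this case, set against B3LYP-D3(BJ)/def2-SVP, ωB97M-V/def2-TZVP//B3LYP-D3(BJ)/def2-SVP raises the barrier, counted from the minimum at the reactant end of the path, by 1.9 kcal/mol, both in electronic energy in the gas phase.

How high, then, is the climb at each level? In the order just taken, on the geometries optimised at B3LYP-D3(BJ)/def2-SVP, the saddle point's and those of the minima on both sides, the barrier in electronic energy above the minimum at the reactant end of the path in the gas phase comes to 73.6 kcal/mol at B3LYP-D3(BJ)/def2-SVP, 74.2 kcal/mol at B3LYP/def2-SVP, 76.4 kcal/mol at M06-2X/def2-TZVP and 75.6 kcal/mol at ωB97M-V/def2-TZVP.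

Where does the product end of the path lie? The geometry's own level yields a reaction energy of 40.3 kcal/mol in electronic energy between the minima at the two ends of the path at B3LYP-D3(BJ)/def2-SVP in the gas phase. With the dispersion term left out, the calculation finds a reaction energy of 40.4 kcal/mol in electronic energy between the minima at the two ends of the path at B3LYP/def2-SVP//B3LYP-D3(BJ)/def2-SVP in the gas phase. The next single point has a reaction energy of 35.0 kcal/mol in electronic energy between the minima at the two ends of the path at M06-2X/def2-TZVP//B3LYP-D3(BJ)/def2-SVP in the gas phase. The closing single point comes out as a reaction energy of 33.2 kcal/mol in electronic energy between the minima at the two ends of the path at ωB97M-V/def2-TZVP//B3LYP-D3(BJ)/def2-SVP in the gas phase.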